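Two bonds have to be made in `O=[C:9]=[CH:8]Br.COC(OC)[CH:2]=[O:1]>>COC(OC)[C@@H:2]1[C@H:8](Br)[C:9](=O)[O:1]1`: C8-C2 and C9-O1. Nothing is broken outright, but each partner gives up a double bond: C8-C9 drops to a single bond in the ketene, and C2-O1 drops to a single bond in the aldehyde. As drawn, from left to right, this step is a [2+2] cycloaddition of a ketene with a carbonyl compound to a beta-lactone. The ketene, `O=[C:9]=[CH:8]Br`, is a cumulated chain. C9 stands in the middle of it, doubly bonded to C8 on one side and to an oxygen atom that carries no label on the other. C8 is the terminal carbon of the chain and bears one bromine atom and one hydrogen atom. The partner, `COC(OC)[CH:2]=[O:1]`, is an aldehyde. Its carbonyl carbon C2 is doubly bonded to O1 and bears one hydrogen atom and a dimethyl acetal carbon, which holds two methoxy groups and a hydrogen atom. The new bonds pair the atoms across the two molecules: the central carbon of the ketene, C9, bonds to the aldehyde oxygen, O1, and the terminal carbon, C8, bonds to the aldehyde carbon, C2. The two methoxy groups stand unchanged in the product. That product, `COC(OC)[C@@H:2]1[C@H:8](Br)[C:9](=O)[O:1]1`, holds a new four-membered ring of O1, C2, C8 and C9. In this ring C9 is a carbonyl carbon bearing the unlabelled oxygen, C8 bears the bromine and a hydrogen, and C2 bears the acetal carbon and a hydrogen. C2 and C8 are both stereocentres, and the product is drawn as one stereoisomer. On geometries from B3LYP-D3(BJ)/def2-SVP throughout: electronic energies in the gas phase, with barriers from the separated molecules. This step's barrier reads 15.5 kcal/mol at B3LYP-D3(BJ)/def2-SVP and 17.8 kcal/mol at B3LYP-D3(BJ)/def2-TZVP, a move by +2.3 kcal/mol. Its class, 357 steps computed alike, has a median of +3.0 kcal/mol for that change, with eight of ten from +2.2 kcal/mol to +4.1 kcal/mol: this step lies inside that span. Add the class's median to a barrier at B3LYP-D3(BJ)/def2-SVP: in eight of ten or more of these steps the sum lay within 1.1 kcal/mol of the barrier at B3LYP-D3(BJ)/def2-TZVP; on a next step of the class allow for as much. For this step the sum is 18.5 kcal/mol and the barrier at B3LYP-D3(BJ)/def2-TZVP 17.8 kcal/mol: 0.7 kcal/mol apart, within the allowance.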